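The bonds to be made in `C[C:6](C#N)=[N+:1]=[N-:4].C/[N:9]=[CH:8]/CC(F)(F)F>>C[C@@:6]1(C#N)[N:1]=[N:4][N:9](C)[C@H:8]1CC(F)(F)F` are C6-C8 and N4-N9. The bonds that change on the way are C6-N1 and C8-N9: C6-N1 drops to a single bond, and C8-N9 drops to a single bond.

As drawn, from left to right, this step is a 1,3-dipolar cycloaddition of a diazo compound to an imine.

What does the diazo compound bring to the reacting atoms? In `C[C:6](C#N)=[N+:1]=[N-:4]` the chain C6, N1, N4 carries the diazo function. C6 is the diazo carbon, double-bonded to N1. N1 bears the formal positive charge, and N4, the terminal nitrogen, bears the formal negative charge. N1-N4 is drawn as a double bond here and in the product as well. C6 also carries a methyl group and a cyano group, which gives it three neighbours as drawn.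

What does the imine bring? In `C/[N:9]=[CH:8]/CC(F)(F)F` the double bond is C8-N9. N9 carries a methyl group. C8 carries one hydrogen and a methylene carbon, and that methylene carbon bears a trifluoromethyl group. The trifluoromethyl group therefore stands one atom away from C8, with the methylene between them.

Which atoms end up joined to which? The product is `C[N:9]1[N:4]=[N:1][C@@:6](C)(C#N)[C@@H:8]1CC(F)(F)F`. Its ring runs from C6 to N1, from N1 to N4 by a double bond, from N4 to N9, from N9 to C8, and from C8 back to C6, so a ring of five atoms closes. The formal charges of the diazo function are gone. C6 now has four neighbours: the methyl carbon, the cyano carbon, N1 and C8. C8 also has four: its hydrogen, the methylene carbon, N9 and C6. Both are stereocentres as drawn. N9 has three neighbours: its methyl carbon, C8 and N4. The cyano group and the trifluoromethyl group stand outside the ring, and the cyano group is the same in the product as in the diazo compound.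

What shape does the step pass through? At the saddle point the reacting atoms C6, N1, N4, N9 and C8 form a ring of five atoms.

How far along the path from the two partners to the product does that saddle point lie, and where does it stand among steps of its class?

Energies are electronic, at B3LYP-D3(BJ)/def2-SVP in the gas phase, counted from the complex of the two partners; how far a bond has come means the share made of its change in Wiberg bond order between the path's two ends. The step has a barrier of 26.5 kcal/mol and a reaction energy of -14.3 kcal/mol. At the saddle point C6-C8 measures 2.13 Å (bond order 0.42) and N4-N9 measures 2.06 Å (bond order 0.38).

There the two forming bonds have come 39% of their way on the mean; in its class, 60 steps computed alike, the median is 38% and eight of ten lie between 33% and 41%: this step lies inside that span. Halved at the median of their reaction energies, -14.4 kcal/mol, these steps show a median of 34% at the saddle points of the more downhill half and of 40% in the other half: in this class the bonds have come less far at the saddle points of the more downhill steps; this step is of the less downhill half. Over 159 classes computed alike the classes' saddle points lie at a median of 26% in the most downhill third of the classes, by their median reaction energies (-108.0 kcal/mol to -34.6 kcal/mol), of 39% in the middle third and of 51% in the third at the uphill end (-9.5 kcal/mol to +38.3 kcal/mol); this step's class, at -14.4 kcal/mol, stands in the middle third; for related steps textbooks know this direction, the more downhill the earlier the saddle point, as the Hammond postulate.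

In 62 of every 100 steps of this step's class the bond that stands in C6-C8's place is further along at the saddle point than the one in N4-N9's, in 0 the other way round; in 38 the two are level or no call can be made; for this step no call can be made. In this step's class the bonds have come within 5 points of the class's median in eight of ten or more of the steps: so much to allow for on a next step of the class; less far the more downhill that next step is.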